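`[Pd:1]<-1([Br:6])(<-[P:5](C(C)(C)C)(c2ccccc2-c2ccccc2)C(C)(C)C)([c:2]2c(N)cc(OC)c(c2)C(=O)N[C@H]2CCN(C3CCCCC3)C2)<-[CH2:4]=[CH2:3]1`

The organic partner is an aryl group held on Pd1 through its ring carbon C2. The ring carbon beside C2 carries an amino group, and further round the ring sit a methoxy group and an amide. The amide nitrogen joins a pyrrolidine ring at a stereocentre, and the ring nitrogen of that pyrrolidine carries a cyclohexyl group. The other carbons on Pd1 are C3 and C4, the carbons of an ethene unit, shown here with the whole complex: `[Pd:1]<-1([Br:6])(<-[P:5](C(C)(C)C)(c2ccccc2-c2ccccc2)C(C)(C)C)([c:2]2c(N)cc(OC)c(c2)C(=O)N[C@H]2CCN(C3CCCCC3)C2)<-[CH2:4]=[CH2:3]1>>[Pd:1]<-1([CH2:4][CH2:3][c:2]21c(N)cc(OC)c(c2)C(N[C@H]1CCN(C1)C1CCCCC1)=O)(<-[P:5](C(C)(C)C)(C(C)(C)C)c1c(cccc1)-c1ccccc1)[Br:6]`. The step is the shift of an aryl carbon from palladium to a bound alkene. At the start Pd1 holds a biphenylyl di-tert-butylphosphine and bromide. The second phenyl ring of the biphenylyl group hangs from the ring carbon beside the one on P5, and its only link to the rest of the ligand runs through that carbon. Both geometries and energies were obtained with OrbMol v2, a neural network potential. An arrow marks a ligand atom that lends electrons to the metal, and arrows from neighbouring carbons stand for one side-on hold. As drawn, C2-C3 forms, Pd1-C3 breaks, C4-C3 drops from a double to a single bond, Pd1-C4 turns from an arrow into a single bond and Pd1-C2 loosens. In the final drawing a carbon chain runs from the aryl ring through C3 to C4, with C4 on Pd1, and Pd1, C4, C3 and C2 make up a ring.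

The drawing leaves some matters open. Which ligand stands across the metal from which at either end of the step? On Pd1, C2 lies opposite Br6 at the start and C4 opposite P5 at the end; forms with the ligands rearranged were not computed. How does the ethene unit sit on Pd1 at the outset? At the start the alkene already lies near the plane of the other ligands, and the cost of turning it from an upright form is not counted. Does C2 leave the metal once C2-C3 exists? At the end C2 still fills a site on Pd1, and the drawing gives this looser hold as an arrow.

Attention turns first to the carbon skeleton. C2-C3 runs from 2.70 Å through 2.03 Å at the top of the barrier to 1.53 Å. C4-C3 comes to 1.41 Å at the top of the barrier, against 1.35 Å in the starting form and 1.52 Å in the final form. The contacts to the metal come next. Pd1-C2 goes from 2.04 Å in the starting form to 2.13 Å at the top of the barrier. Pd1-C3 is 2.42 Å at the top of the barrier, against 2.44 Å in the starting form and 2.73 Å in the final form. Pd1-C4 passes from 2.11 Å at the top of the barrier to 2.02 Å in the final form. The ligands that take part in none of the drawn bond changes complete the picture. Pd1-P5 runs from 2.32 Å in the starting form to 2.40 Å at the top of the barrier and to 2.50 Å in the final form. At the top of the barrier Pd1-Br6 comes to 2.50 Å; it is 2.56 Å in the starting form and 2.45 Å in the final form. OrbMol v2 imitates ωB97M-V/def2-TZVPD; a small network taught at that level on similar steps corrected the electronic energies. An angle remains to be read before the energies: in the starting form the angle P5-Pd1-Br6 is 95°, at the top of the barrier 95°, in the final form 97°. Gas-phase electronic energy is meant, measured from the starting form. The step then crosses an activation barrier of 9.4 kcal/mol. One initial conformer underlies the barrier. The step ends 12.5 kcal/mol below its start, and the profile gives 21.9 kcal/mol for the reverse step.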